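Methyl groups sit on all three reacting carbons of `C[C-:5]=[N+:3]=[C:2](C)C.C[CH3:8]>>C/[CH:5]=[N:3]/[C:2](C)(C)[CH2:8]C`: two on C2, one on C5 and one on C8.

Sorted by what happens to the bonds, this step stands with steps that start from two molecules, from a public data set, recomputed alike, in which likewise a carbon-carbon bond forms, a carbon-hydrogen bond forms, a carbon-hydrogen bond breaks and a carbon-nitrogen double bond becomes a single bond. In the steps of one class the same bonds change and the same ones share an atom; the members have at most 9 non-hydrogen atoms.

What are the two molecules? The left one, `C[C-:5]=[N+:3]=[C:2](C)C`, is a neutral molecule built on the chain C5, N3, C2, with a double bond from N3 to each of the two carbons. As drawn, C5 carries a formal minus charge and N3 a formal plus charge. Neither C5 nor C2 carries a hydrogen. The partner, `C[CH3:8]`, is ethane, and its C8 holds H8 and two further hydrogens.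

Which bonds change? Two bonds form and one breaks. The C8-H8 bond breaks. The C5-H8 bond forms on the carbon that had no hydrogen, and the C2-C8 bond forms between the two molecules. The C2-N3 double bond drops to a single bond.

What is new in the product? In `C/[CH:5]=[N:3]/[C:2](C)(C)[CH2:8]C` no atom carries a formal charge. C5 now bears the former H8. C2 now has four single bonds, and the new one holds an ethyl group through C8.

Counted from the separated molecules: electronic energies, gas phase, geometries from B3LYP-D3(BJ)/def2-SVP throughout. -6.5 kcal/mol: by so much this step's barrier moves from B3LYP/def2-SVP, 39.8 kcal/mol, to B3LYP-D3(BJ)/def2-SVP, 33.3 kcal/mol. Over 54 steps of the class, computed alike, that change has a median of -5.5 kcal/mol; its middle eight tenths run from -7.0 kcal/mol to -4.3 kcal/mol: this step lies inside that span. What carries over to a next step computed alike is the barrier at B3LYP/def2-SVP plus the class's median, with an allowance of 1.5 kcal/mol, as an estimate of the barrier at B3LYP-D3(BJ)/def2-SVP: the sum lay that near in eight of ten or more of the steps counted. This step's own barriers, 39.8 kcal/mol at B3LYP/def2-SVP and 33.3 kcal/mol at B3LYP-D3(BJ)/def2-SVP, differ by 6.5 kcal/mol; adding the median gives 34.3 kcal/mol and leaves 1.0 kcal/mol: within the allowance. This step is itself among the 54 steps counted.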